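How high is the barrier in this reaction, `c1(ccccc1)SC(=O)/[CH:4]=[CH:9]/c1ccccc1.[cH:5]1[cH:1][cH:2][cH:6]o1>>c1cccc([C@@H:9]2[C@H:5]3[CH:1]=[CH:2][C@H:6](O3)[C@H:4]2C(=O)Sc2ccccc2)c1`, and how long are the two new bonds at the transition state?

The forecaster thought that the furan would act as the diene through C5 and C6 and that the substrate would act as the dienophile through C4 and C9. The drawing shows a Diels-Alder reaction. Now look at the drawing with me. C4 bears the thioester carbonyl and C9 bears the phenyl group. C9-C5 forms and C4-C6 forms. In the product an oxygen bridges C5 and C6, and C1-C2 rises to a double bond, while C4-C9, C5-C1 and C2-C6 drop to single bonds.

Take the barrier next, as the forecaster did. The forecaster expected the furan to give up its aromatic stabilisation at the saddle point, and it reasoned that this would push the barrier up. The forecaster reasoned that the phenyl group on C9 would also lose its conjugation with the alkene as C9 pyramidalised. The thioester was thought to be a better acceptor than an ordinary ester, and that should lower the barrier somewhat. The forecaster also assumed that the two partners would begin stacked and attracted to each other. It reasoned that much of this attraction would be lost at the transition state and that the apparent barrier would go up.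

The two new bonds came next in its thinking. The forecaster expected them to form in one step with unequal progress. The forecaster reasoned that the thioester would polarise the alkene and make C9 the electrophilic end. It expected electron flow from the furan to favour early bonding at C9, with negative charge at C4 stabilised by the carbonyl group. The forecaster thought that the phenyl group on C9 would work against this and reduce the imbalance. It judged that the polar preference would win modestly, and that C9-C5 would be the shorter bond and C4-C6 the longer one.

Here is the calculation's side of it. The source of the coordinates and energies is OrbMol v2, a neural network potential. The potential imitates ωB97M-V/def2-TZVPD. Geometries and energies both include a correction from a small network trained on related steps at the potential's target DFT level. The measure is gas-phase electronic energy, from the two partners' complex.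

The height of the step comes first, and the calculation arrives at a 24.6 kcal/mol barrier. The blind guess of 28.0 kcal/mol for the barrier lies 3.4 kcal/mol over the calculated value. Beside it stands a -4.2 kcal/mol reaction energy from start to end of the path. The start is one located arrangement of the partners, in one conformer, which need not be the lowest.

Look now at the new bonds in the product, which has C9-C5 of length 1.56 Å at the path's product end and C4-C6 measuring 1.57 Å at the product end of the path.

Then turn to the transition state. GFN2-xTB yielded the Wiberg bond orders and the charges. The transition state has C9-C5 with a bond order of 0.42 in the transition state and C4-C6 with a bond order of 0.33. The same structure also has C4-C9 with a bond order of 1.36. Around the furan ring it has C5-C1 with a bond order of 1.28, C1-C2 with a bond order of 1.57 and C2-C6 with a bond order of 1.30.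

Last come the distances, and the computed structure shows C9-C5 at 2.03 Å in the transition structure. The forecast of 2.10 Å for C9-C5 is 0.07 Å longer than the calculated value. For the other new bond the structure has C4-C6 at 2.17 Å at the transition state. The guess of 2.27 Å for C4-C6 is 0.10 Å longer than the calculated value. The carbonyl group on the alkene lies under the diene (endo), and the other approach is not told here.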